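`F[C@H:2]([O:4][CH:5]=[CH2:8])[CH:9]=[CH2:6]`

What happens to this rearrangement when the fluoro group on C2 is replaced by a trimethylsiloxy group?

Start with the drawings. The fluoro member is `[CH2:8]=[CH:5][O:4][C@@H:2](F)[CH:9]=[CH2:6]` and the trimethylsiloxy member is `[CH2:8]=[CH:5][O:4][C@@H:2]([CH:9]=[CH2:6])O[Si](C)(C)C`. In both, C2 carries the varied group, O4 and C9. O4 leads on to C5, which is double-bonded to C8, and C9 is double-bonded to C6. In the step, O4-C2 breaks and C8-C6 forms. C5-O4 rises to a double bond, and so does C2-C9, while C5-C8 and C9-C6 drop to single bonds. The products are `O=CCC/C=C/F` and `C[Si](C)(C)O/C=C/CCC=O`. So the change sits directly on an atom that loses a bond. At the transition state the reacting atoms form a ring of six atoms, a boat in both members.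

What could one say before any calculation? The forecaster pictured partial positive character gathering on the C2-C9-C6 fragment as O4 left. A trimethylsiloxy group should feed that electron deficiency through its oxygen lone pair. Fluorine would be a weak pi-donor and a strong sigma-acceptor, and it should destabilize a neighbouring cationic center more than it would help it. The forecaster concluded that the trimethylsiloxy member would have the lower barrier, and it guessed a size for the gap between the two.

Barriers are counted from the reactant at its lowest located minimum; unless something else is named they are given in electronic energy, in the gas phase, at ωB97M-V/def2-TZVP//B3LYP-D3(BJ)/def2-SVP. The blind forecast that the trimethylsiloxy member would have the lower barrier holds: the barrier in electronic energy above the reactant at its lowest located minimum at ωB97M-V/def2-TZVP//B3LYP-D3(BJ)/def2-SVP in the gas phase for the trimethylsiloxy member, 32.5 kcal/mol, is lower than that for the fluoro member, 41.0 kcal/mol. On the size of the gap, the blind forecast of 3.0 kcal/mol for the gap by which the trimethylsiloxy member would lie below the other, both barriers taken in electronic energy above the reactant at its lowest located minimum at ωB97M-V/def2-TZVP//B3LYP-D3(BJ)/def2-SVP in the gas phase, came out 5.5 kcal/mol too small. Going from one member to the other, the barrier in electronic energy above the reactant at its lowest located minimum at ωB97M-V/def2-TZVP//B3LYP-D3(BJ)/def2-SVP in the gas phase of the fluoro member lies 8.5 kcal/mol above that of the trimethylsiloxy member.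

Now look inside the two transition states. Here charges are IAO charges and bond orders are Wiberg bond orders in the IAO basis, at B3LYP-D3(BJ)/def2-SVP. The transition state is central in both members, and the two members are about the same in the mean share of their change in bond order that the two forming and breaking bonds have made and the charge on C6, all at the transition state. Begin with O4-C2, the bond at the carbon that bears the varied group, and set it beside C8-C6. At the transition state of the fluoro member, O4-C2 is further along than C8-C6, and at the transition state of the trimethylsiloxy member, O4-C2 is further along than C8-C6.

How evenly do the two bonds change? The synchronicity at the transition state of the fluoro member, 0.65, is larger than that at the transition state of the trimethylsiloxy member, 0.50. And where does each step end? The reaction energy in electronic energy between the separate, relaxed molecules of the two sides at ωB97M-V/def2-TZVP//B3LYP-D3(BJ)/def2-SVP in the gas phase for the fluoro member, -12.3 kcal/mol, is higher than that for the trimethylsiloxy member, -15.4 kcal/mol. For a second look at the two barriers, the barrier in electronic energy above the reactant at its lowest located minimum at B3LYP-D3(BJ)/def2-SVP in the gas phase for the trimethylsiloxy member, 24.3 kcal/mol, is lower than that for the fluoro member, 34.2 kcal/mol.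

Now the atoms at the ends of these bonds. At the carbon that carries the group, the charge on C2 at the transition state of the trimethylsiloxy member, 0.23 e, is more negative than that at the transition state of the fluoro member, 0.29 e. At the C8 end of the forming bond, the charge on C8 at the transition state of the fluoro member, -0.34 e, is more positive than that at the transition state of the trimethylsiloxy member, -0.37 e. On the oxygen itself, the charge on O4 at the transition state of the trimethylsiloxy member, -0.49 e, is more negative than that at the transition state of the fluoro member, -0.44 e.

Does the charge on O4 go along with the barrier in this pair?

In this pair the lower barrier in electronic energy above the reactant at its lowest located minimum at ωB97M-V/def2-TZVP//B3LYP-D3(BJ)/def2-SVP in the gas phase goes with the more negative charge on O4 at the transition state.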